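Student: Where does this reaction stand at its transition state, and how high is the climb?

Tutor: Let us start with the drawing, before any energy: `C=CC[N:1]=[N+:8]=[N-:2].Clc1cccc([C:4]#[CH:3])c1>>C=CC[n:1]1[n:8][n:2][c:4](-c2cccc(Cl)c2)[cH:3]1`. Partner A is `C=CC[N:1]=[N+:8]=[N-:2]`, which bears N1, N2 and N8, and partner B is `[CH:3]#[C:4]c1cccc(Cl)c1`, which bears C3 and C4. In partner A an allyl group sits on N1, and N8 links N1 to N2. In partner B the terminal carbon C3 carries a hydrogen, and C4 carries the meta-chlorophenyl ring. The step drawn here, read from left to right, is a 1,3-dipolar cycloaddition of an azide to an alkyne. Two bonds form, N1-C3 and N2-C4, so a ring closes. N1, N8, N2, C4 and C3 then make up the five-membered ring of the product.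

Now look only at those groups and ask what they might do. The forecaster reasoned that the aryl ring on C4 would delocalize any character building up at that carbon, and that C3 could not. It reasoned that the transition state should leave C4 less engaged and bond C3 earlier. N1-C3 should therefore be further along than N2-C4, with the N2-C4 distance the longer of the two. The forecaster reasoned that neither partner carried a strong donor or acceptor, so the barrier should sit in the usual range for neutral pairs.

Now we can open the calculation and go to the saddle point. The optimised structure has a single imaginary frequency of 409i cm-1, and its ring of five atoms carries N1-C3 at 2.14 Å and N2-C4 at 2.27 Å at the transition state. The forecast of 2.13 Å for N1-C3 turned out 0.01 Å too short, which counts as a hit. The forecast of 2.30 Å for N2-C4 turned out 0.03 Å too long, which counts as a hit.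

How far have the new bonds come? Here bond orders are Wiberg bond orders in the IAO basis and charges are IAO charges, at B3LYP-D3(BJ)/def2-SVP. The two new contacts stand at a bond order of 0.30 for N1-C3 at the transition state and a bond order of 0.26 for N2-C4. The old bonds of the two partners show a bond order of 1.46 for N1-N8, a bond order of 2.14 for N8-N2 and a bond order of 2.49 for C3-C4. N1-C3 has covered 23% of the way to its product bond order, and N2-C4 has covered 20% of the way to its product bond order. The blind forecast that N1-C3 would be further along than N2-C4 at the transition state does not hold: at the transition state, N1-C3 and N2-C4 are about equally far along. In the calculation, the transition state is early, and the path has a single stage.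

Which partner gives electrons on the way there? Partner A has given up 0.03 e of charge at the transition state, and partner B has taken up 0.03 e of charge at the transition state.

Next comes the height of the climb, and for that, unless the sentence names something else, read every energy as electronic energy at ωB97M-V/def2-TZVP on geometries from B3LYP-D3(BJ)/def2-SVP in the gas phase and every barrier as measured from the separated molecules. The calculation arrives at a barrier of 19.8 kcal/mol at ωB97M-V/def2-TZVP//B3LYP-D3(BJ)/def2-SVP in the gas phase, in electronic energy, above the separated molecules. The blind forecast of 24.0 kcal/mol for the barrier in electronic energy above the separated molecules at ωB97M-V/def2-TZVP//B3LYP-D3(BJ)/def2-SVP in the gas phase turned out 4.2 kcal/mol too high.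

What does it cost to bend each partner into shape? The electronic distortion energy of partner A at B3LYP-D3(BJ)/def2-SVP in the gas phase, 17.3 kcal/mol, is larger than that of partner B, 9.2 kcal/mol. The 17.3 kcal/mol of electronic energy to distort partner A, the 9.2 kcal/mol of electronic energy to distort partner B and the electronic interaction energy of -12.5 kcal/mol between them add up to the barrier of 14.0 kcal/mol in electronic energy above the separated molecules at B3LYP-D3(BJ)/def2-SVP in the gas phase.

And where does the step end, once the ring has closed? It ends with a -76.3 kcal/mol reaction energy at ωB97M-V/def2-TZVP//B3LYP-D3(BJ)/def2-SVP in the gas phase, in electronic energy, between the separate, relaxed molecules of the two sides.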